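The forecaster thought at once of a ring closure in which a four-carbon unit adds across a double bond. The structures allow that reading. Partner A is `[CH2:6]=[CH:5][C:1](=[CH2:8])C#N`, which bears C1, C5, C6 and C8, and partner B is `C/[CH:7]=[CH:9]/C#N`, which bears C7 and C9. In partner A the chain runs C8, C1, C5, C6, and a cyano group stands on C1. In partner B a methyl group stands on C7 and a cyano group on C9. Two new bonds, C6-C9 and C8-C7, close a ring, and the product is `C[C@H]1CC(C#N)=CC[C@@H]1C#N`.

How high would the barrier be? The forecaster reasoned that both partners carry a cyano group and that neither has a group to push its frontier orbital toward the other. It reasoned that the orbital matching would therefore be poor. The methyl group on C7 was expected to add a further cost at the C8-C7 contact. The barrier guessed from these thoughts should accordingly stand above that of an unsubstituted pair.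

Which of the two new bonds would be the shorter at the saddle point? The forecaster argued that C7 bears the methyl group and that C8 stands next to the cyano-bearing C1, which was thought to drain density from it. It expected C6-C9 to be the shorter contact and C8-C7 the longer one. The difference between them should be moderate, the forecaster thought, since neither partner seemed strongly polarised.

Where on the way from reactants to product would the saddle point lie? The forecaster judged the two partners to be fairly balanced and guessed a transition state near the midpoint of the path.

Now to the geometry of the exo saddle point, where the reacting atoms form a ring of six atoms. The optimised structure has a C6-C9 distance of 2.47 Å at the transition state. The forecast of 2.18 Å for C6-C9 was 0.29 Å too short.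

The other contact is the one at the methyl-bearing carbon. Here the calculation finds a C8-C7 distance of 2.09 Å. On this second distance, the forecast of 2.38 Å for C8-C7 was 0.29 Å too long.

What does the motion across the saddle point look like? The structure carries a single imaginary frequency of 462i cm-1. Within that mode, C8-C7 makes up 65% of the stretching of the two forming bonds in the imaginary mode, and C6-C9 makes up 35% of the stretching of the two forming bonds in the imaginary mode.

The height of the climb needs a convention. For everything that concerns energy, the level is ωB97M-V/def2-TZVP//B3LYP-D3(BJ)/def2-SVP in the gas phase and the energies are given in electronic energy, unless something else is named; a barrier is counted from the separated molecules. The computed climb comes out as a barrier of 19.9 kcal/mol in electronic energy above the separated molecules at ωB97M-V/def2-TZVP//B3LYP-D3(BJ)/def2-SVP in the gas phase. The blind forecast of 25.0 kcal/mol for the barrier in electronic energy above the separated molecules at ωB97M-V/def2-TZVP//B3LYP-D3(BJ)/def2-SVP in the gas phase was 5.1 kcal/mol too high. For the whole reaction the calculation gives a -46.8 kcal/mol reaction energy in electronic energy between the separate, relaxed molecules of the two sides at ωB97M-V/def2-TZVP//B3LYP-D3(BJ)/def2-SVP in the gas phase.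

How far have the bonds come at the saddle point? A word on the measure: bond orders are Wiberg bond orders in the IAO basis and charges are IAO charges, at B3LYP-D3(BJ)/def2-SVP. By that measure, C6-C9 has made 28% of its change in bond order at the transition state, and C8-C7 has made 45% of its change in bond order. For the pair, the two forming bonds have made 37% of their change in bond order on average. As to the place of the saddle point on the path, the blind forecast that the transition state would be central does not hold: this is an early transition state.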